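Drawn as `C[C:6]1(C)[C:2](=O)[CH:7]=[C:1]1CC#N>>C[C:6](C)=[C:1](CC#N)[CH:7]=[C:2]=O`, the step starts from a four-membered ring. C6 carries two methyl groups, its neighbour C2 carries the carbonyl oxygen, C1 carries a cyanomethyl group, and C7 bears one hydrogen.

Which bonds must change? C2-C6 breaks. C2-C7 rises to a double bond and C1-C6 rises to a double bond, while C7-C1 drops to a single bond. As drawn, from left to right, this step is an electrocyclic ring opening of a cyclobutenone to a vinylketene.

What should that cost, and what should it leave behind? The forecaster reasoned that the carbonyl should ease the opening. The forecaster argued that the two methyl groups on C6 should stabilise positive character developing there and help the barrier. The forecaster judged that the cyanomethyl group on C1 should hardly change the electronic picture. The forecaster expected a barrier typical of a thermal opening with alkyl groups at the breaking carbon. It reasoned that a ketene should stay less stable than a ketone even with a tetrasubstituted alkene gained. It expected a reaction close to thermoneutral and slightly uphill in electronic energy.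

How high is the barrier? What follows is electronic energy at ωB97M-V/def2-TZVP on geometries from B3LYP-D3(BJ)/def2-SVP in the gas phase wherever nothing else is named, with each barrier counted from the reactant at its lowest located minimum. The calculation gives a barrier of 31.9 kcal/mol in electronic energy above the reactant at its lowest located minimum at ωB97M-V/def2-TZVP//B3LYP-D3(BJ)/def2-SVP in the gas phase. The blind forecast of 30.0 kcal/mol for the barrier in electronic energy above the reactant at its lowest located minimum at ωB97M-V/def2-TZVP//B3LYP-D3(BJ)/def2-SVP in the gas phase came out 1.9 kcal/mol too low, which counts as a hit.

What does the kind of energy do to that number? Zero-point energy comes in next, giving a barrier of 30.2 kcal/mol in electronic energy with zero-point energy above the reactant at its lowest located minimum at ωB97M-V/def2-TZVP//B3LYP-D3(BJ)/def2-SVP in the gas phase. Enthalpy brings a barrier of 30.2 kcal/mol in enthalpy above the reactant at its lowest located minimum at ωB97M-V/def2-TZVP//B3LYP-D3(BJ)/def2-SVP in the gas phase. The harmonic treatment of free energy yields a barrier of 30.0 kcal/mol in free energy (harmonic, 1 atm) above the reactant at its lowest located minimum at ωB97M-V/def2-TZVP//B3LYP-D3(BJ)/def2-SVP in the gas phase. The treatment of low modes yields a barrier of 30.1 kcal/mol in free energy (low modes after Grimme, 1 atm) above the reactant at its lowest located minimum at ωB97M-V/def2-TZVP//B3LYP-D3(BJ)/def2-SVP in the gas phase. The standard state of a free energy for a dissolved species is the reference concentration at which that species is taken to stand. On the molar standard state the harmonic treatment has a barrier of 30.0 kcal/mol in free energy (harmonic, 1 M) above the reactant at its lowest located minimum at ωB97M-V/def2-TZVP//B3LYP-D3(BJ)/def2-SVP in the gas phase, and the treatment of low modes has a barrier of 30.1 kcal/mol in free energy (low modes after Grimme, 1 M) above the reactant at its lowest located minimum at ωB97M-V/def2-TZVP//B3LYP-D3(BJ)/def2-SVP in the gas phase.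

What do other levels make of the same geometries? With the saddle point and the minima on both sides kept as optimised at B3LYP-D3(BJ)/def2-SVP, the barrier in electronic energy above the reactant at its lowest located minimum in the gas phase comes to 28.2 kcal/mol at B3LYP-D3(BJ)/def2-SVP, 28.8 kcal/mol at B3LYP/6-31G(d), 30.9 kcal/mol at M06-2X/def2-TZVP, 31.0 kcal/mol at PBE0-D3(BJ)/def2-SVP and 31.9 kcal/mol at ωB97M-V/def2-TZVP. Each can be set against the level of the geometry itself. Going from B3LYP-D3(BJ)/def2-SVP to M06-2X/def2-TZVP//B3LYP-D3(BJ)/def2-SVP, in electronic energy in the gas phase, raises the barrier, counted from the reactant at its lowest located minimum, by 2.7 kcal/mol. Going from B3LYP-D3(BJ)/def2-SVP to PBE0-D3(BJ)/def2-SVP//B3LYP-D3(BJ)/def2-SVP, in electronic energy in the gas phase, raises the barrier, counted from the reactant at its lowest located minimum, by 2.8 kcal/mol. Going from B3LYP-D3(BJ)/def2-SVP to B3LYP/6-31G(d)//B3LYP-D3(BJ)/def2-SVP, in electronic energy in the gas phase, moves the barrier, counted from the reactant at its lowest located minimum, by 0.6 kcal/mol, which counts as about the same.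

Where does the step lead? The path ends with a 1.2 kcal/mol reaction energy in electronic energy between the minima at the two ends of the path at ωB97M-V/def2-TZVP//B3LYP-D3(BJ)/def2-SVP in the gas phase. The same path shows a -1.1 kcal/mol reaction energy in electronic energy between the minima at the two ends of the path at B3LYP-D3(BJ)/def2-SVP in the gas phase. The two sides show a 1.5 kcal/mol reaction energy in electronic energy between the separate, relaxed molecules of the two sides at ωB97M-V/def2-TZVP//B3LYP-D3(BJ)/def2-SVP in the gas phase. The blind forecast of 3.0 kcal/mol for the reaction energy in electronic energy between the separate, relaxed molecules of the two sides at ωB97M-V/def2-TZVP//B3LYP-D3(BJ)/def2-SVP in the gas phase came out 1.5 kcal/mol too high, which counts as a hit.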